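What can be trusted before any number? Only the drawing: `CC(=O)/[CH:3]=[N+:9](\C)[CH2-:4].C[CH:2]=[CH2:6]>>CC(=O)[C@H:3]1[N:9](C)[CH2:4][CH2:6][C@H:2]1C`. C3 carries an acetyl group and is joined by a double bond to N9, which bears a methyl group and a formal positive charge. C4 is a methylene end on N9 and carries the formal negative charge. In the other partner, C2 bears a methyl group and is joined by a double bond to C6. Two bonds must form, C3-C2 and C4-C6, and C2-C6 and C3-N9 each drop to a single bond. The product holds a five-membered ring.

The step drawn here, read from left to right, is a 1,3-dipolar cycloaddition of an azomethine ylide to an alkene.

What might one anticipate from these structures? The forecaster reasoned that the acetyl group would lower the energy of the reactant. The forecaster thought that the alkene would offer no accepting group. It expected the acetyl and methyl groups to come near each other, and that approach should push the barrier upward. The reactivity of the ylide should keep that push in check. For the overall step, the forecaster argued that exchanging two pi bonds for two sigma bonds should release energy, and it reasoned that losing the charge separation would help.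

Any height needs a convention, and here it runs as follows: unless something else is named, an energy here is an electronic energy at ωB97M-V/def2-TZVP on geometries from B3LYP-D3(BJ)/def2-SVP in the gas phase and a barrier is counted from the separated molecules. The calculation then finds a 5.5 kcal/mol barrier in electronic energy above the separated molecules at ωB97M-V/def2-TZVP//B3LYP-D3(BJ)/def2-SVP in the gas phase. On the height of the climb, the blind forecast of 17.0 kcal/mol for the barrier in electronic energy above the separated molecules at ωB97M-V/def2-TZVP//B3LYP-D3(BJ)/def2-SVP in the gas phase proved 11.5 kcal/mol too high.

Is a bare electronic figure enough? The first correction brings in zero-point energy, with a 7.2 kcal/mol barrier in electronic energy with zero-point energy above the separated molecules at ωB97M-V/def2-TZVP//B3LYP-D3(BJ)/def2-SVP in the gas phase. Enthalpy is the next kind to ask about, and it comes as a 6.5 kcal/mol barrier in enthalpy above the separated molecules at ωB97M-V/def2-TZVP//B3LYP-D3(BJ)/def2-SVP in the gas phase. What of free energy? The computed value is a 19.7 kcal/mol barrier in free energy (harmonic, 1 atm) above the separated molecules at ωB97M-V/def2-TZVP//B3LYP-D3(BJ)/def2-SVP in the gas phase. Does the handling of low modes count for anything? Their treatment yields a 19.9 kcal/mol barrier in free energy (low modes after Grimme, 1 atm) above the separated molecules at ωB97M-V/def2-TZVP//B3LYP-D3(BJ)/def2-SVP in the gas phase.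

One further choice remains. The standard state of a free energy for dissolved molecules is the fixed reference concentration to which that free energy refers. On that footing the harmonic treatment has a 17.8 kcal/mol barrier in free energy (harmonic, 1 M) above the separated molecules at ωB97M-V/def2-TZVP//B3LYP-D3(BJ)/def2-SVP in the gas phase. The Grimme treatment has an 18.0 kcal/mol barrier in free energy (low modes after Grimme, 1 M) above the separated molecules at ωB97M-V/def2-TZVP//B3LYP-D3(BJ)/def2-SVP in the gas phase.

From where should the count begin? The two partners can also form a complex, and that zero brings a 10.6 kcal/mol barrier in electronic energy above the complex of the two partners at ωB97M-V/def2-TZVP//B3LYP-D3(BJ)/def2-SVP in the gas phase. The same zero in free energy brings a 13.0 kcal/mol barrier in free energy (low modes after Grimme, 1 M) above the complex of the two partners at ωB97M-V/def2-TZVP//B3LYP-D3(BJ)/def2-SVP in the gas phase. How far apart do the two zeros lie? Counted from the complex of the two partners the barrier in electronic energy at B3LYP-D3(BJ)/def2-SVP in the gas phase is 6.7 kcal/mol higher than counted from the separated molecules. One caution: in a basis of this size each partner borrows the other's basis functions once the two are close, which lowers the complex and the transition state by a few kcal/mol against the separated molecules (basis-set superposition).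

Where does the step lead? The path shows a reaction energy that comes to -38.4 kcal/mol in electronic energy between the minima at the two ends of the path at B3LYP-D3(BJ)/def2-SVP in the gas phase. It also shows a reaction energy that comes to -47.0 kcal/mol in electronic energy between the minima at the two ends of the path at ωB97M-V/def2-TZVP//B3LYP-D3(BJ)/def2-SVP in the gas phase. The two sides show a reaction energy that comes to -60.0 kcal/mol in electronic energy between the separate, relaxed molecules of the two sides at ωB97M-V/def2-TZVP//B3LYP-D3(BJ)/def2-SVP in the gas phase. The blind forecast of -44.0 kcal/mol for the reaction energy in electronic energy between the separate, relaxed molecules of the two sides at ωB97M-V/def2-TZVP//B3LYP-D3(BJ)/def2-SVP in the gas phase proved 16.0 kcal/mol too high.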